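This molecule strings together a thiophene, a benzene ring and a cyclohexane ring, joined in a line by an amide and a sulfonamide: `O=S(=O)(c1ccc(C(=O)Nc2c(C(NC(=O)OC)=O)ccs2)cc1)[NH:1][CH:6]1[CH2:8][CH2:2][C:5]([F:9])([F:4])[CH2:3][CH2:7]1`. The amide nitrogen sits on the thiophene and its carbonyl on the benzene ring; at the opposite corner of that benzene ring a sulfonyl group leads to N1, and N1 is bonded to C6 of the cyclohexane. The neighbouring thiophene carbon carries a carbonyl bonded to the nitrogen of a methyl carbamate. You asked me one thing: how high is the climb for the cyclohexane ring? Read the moving part off the drawing: it is the ring C6-C8-C2-C5-C3-C7, with F4 and F9 both on C5, across from C6. What happens here is a cyclohexane ring moving out of its chair. N1 on C6 is equatorial, F4 on C5 is axial and F9 on C5 is equatorial in the starting chair. The source of the energies and geometries is a neural network potential, OrbMol v2. The path starts from this chair, which need not be the lower one.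

The forecaster started from the parent cyclohexane, taking its familiar climb to the crest and its familiar twist-boat as the baseline. The paired fluorines on C5 came next: the forecaster reasoned that short carbon-fluorine bonds and a widened angle at C5 made that corner a little flatter and cheaper to distort, and trimmed the barrier somewhat. The bulky sulfonamide on C6 was judged able to take a pseudo-equatorial site in the twist-boat, adding only a trifling penalty. The forecaster also allowed that its hydrogen might lean weakly towards fluorine in a boat-like shape, with the ring dipoles perhaps shifting helpfully in the gas phase. The thiophene and carbamate end was set aside as a spectator. The forecast therefore came out just under the parent's barrier, with a twist-boat a little below the parent's too, still a true but shallow minimum.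

Now for what the calculation found. Keep the labels in view as you read: C5 with its pair of fluorines and C6 with N1 face each other, and C8, C2, C3 and C7 are the plain methylene carbons between them. The two minima are a chair and a twist-boat. The potential stands in for ωB97M-V in def2-TZVPD. The ring's puckering amplitude moves from 0.56 Å through 0.58 Å at the saddle to 0.75 Å. Counting starts at the starting form, in gas-phase electronic energy. The climb you asked about comes to a barrier of 10.8 kcal/mol. The barrier is that of one starting conformer. The guess for the barrier, 9.8 kcal/mol, was 1.0 kcal/mol too low. The step ends 6.0 kcal/mol above its start, and the ring then faces a return barrier of 4.8 kcal/mol. On end minus start the forecaster named 5.2 kcal/mol, which is 0.8 kcal/mol too low. The step stops before the inverted chair, which was left out.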